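Where on its path does the saddle point of the step `CC(=O)[N-:3]/[N+:4](C)=[N:1]/C.C[C:2]#[C:6]C(F)F>>CC(=O)[N:3]1[N:4](C)[N:1](C)[C:6](C(F)F)=[C:2]1C` lie, and where does that place it among the steps of its class?

As drawn, the azimine `C/[N:1]=[N+:4](\C)[N-:3]C(C)=O` carries an acetyl group on N3, a methyl group on N4 and a methyl group on N1, and each of the three nitrogens of its chain bears one carbon substituent. N3 holds the formal negative charge and N4 the formal positive charge, and N4 is joined to N1 by a double bond. The alkyne `C[C:2]#[C:6]C(F)F` has a methyl group on C2 and a difluoromethyl group on C6, and the two triple-bonded carbons therefore carry different groups. The carbon attached to C6 holds two fluorine atoms and one hydrogen atom.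

As drawn, from left to right, this step is a 1,3-dipolar cycloaddition of an azimine to an alkyne.

The step joins the two ends of the nitrogen chain to the two alkyne carbons. N1, with its methyl group, meets C6, with its difluoromethyl group, and the new bond N1-C6 forms. N3, with its acetyl group, meets C2, with its methyl group, and the new bond N3-C2 forms. Two bonds form, and no bond breaks. N1-N4 drops to a single bond. C6-C2 is a triple bond in the alkyne and a double bond in the product. N4-N3 is drawn as a single bond on both sides. The product `CC(=O)[N:3]1[C:2](C)=[C:6](C(F)F)[N:1](C)[N:4]1C` is a ring of five atoms, running N3, N4, N1, C6, C2 and back to N3, and it is drawn with no formal charges. Every substituent stays on its atom: the acetyl group on N3, the methyl groups on N4 and N1, the difluoromethyl group on C6 and the methyl group on C2. In this ring the three nitrogens stand in a row, the acetyl-bearing N3 is bonded to the methyl-bearing C2, and the methyl-bearing N1 is bonded to C6, which carries the difluoromethyl group. At the saddle point the reacting atoms N1, N4, N3, C2 and C6 form a ring of five atoms.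

Counted from the complex of the two partners, the energies are electronic, at B3LYP-D3(BJ)/def2-SVP in the gas phase; how far a bond has come is measured by the share made of its change in Wiberg bond order from end to end of the path. 15.8 kcal/mol up to the saddle point, -47.9 kcal/mol from end to end of the path. At the saddle point N1-C6 measures 2.18 Å (bond order 0.32) and N3-C2 measures 2.19 Å (bond order 0.29). The 158 steps of its class, computed alike, have a median of 30% for how far the two forming bonds have come at the saddle point, and eight of ten lie between 28% and 32%; here it is 29% on the mean: this step lies at the lower edge of that span, within a point of its end. Of these steps the half with a reaction energy of -51.5 kcal/mol or under has its saddle points at a median of 29%, the other half at 30%: within a point of each other: in this class the two halves do not part; this step is of the less downhill half. Three classes computed alike, in the order of their median reaction energies, each with that median and with the median of how far the bonds have come at its saddle points: this step's own class, 158 steps: -51.5 kcal/mol, 30%; 162 steps of the kind a [3,3]-sigmatropic rearrangement of an allylic cyanate or thiocyanate to an isocyanate or isothiocyanate: -29.8 kcal/mol, 38%; 90 steps of the kind a retro-Diels-Alder loss of an alkyne from a 7-oxanorbornadiene to a furan: +11.2 kcal/mol, 60%. Eight of ten or more of the steps of this step's class keep within 2 points of its median; allow for as much on a next step of the class.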